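Given `FC(F)(F)[C:8]#[N+:3][O-:9].c1coc([C:4]#[N:5])n1>>FC(F)(F)[c:8]1[n:3][o:9][c:4](-c2ncco2)[n:5]1`, which bonds have to be made and broken, and what barrier goes with that change?

As drawn, from left to right, this step is a 1,3-dipolar cycloaddition of a nitrile oxide to a nitrile.

The bonds to make are C8-N5 and O9-C4. C8-N5 forms between the carbon of the nitrile oxide and the nitrogen of the nitrile. O9-C4 forms between the oxygen of the nitrile oxide and the carbon of the nitrile. No bond breaks outright. C8-N3 drops to a double bond, and N5-C4 drops to a double bond. N3-O9 is drawn as a single bond on both sides of the arrow.

Now take the two molecules one at a time. The left-hand molecule, `[O-:9][N+:3]#[C:8]C(F)(F)F`, has a chain of C8, N3 and O9. C8 is triple-bonded to N3, N3 carries a formal positive charge, and O9 carries a formal negative charge. Beyond that chain, C8 bears a trifluoromethyl group, and the molecule as a whole is neutral.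

The right-hand molecule, `[N:5]#[C:4]c1ncco1`, is an oxazole, a five-membered ring of three carbons, one oxygen and one nitrogen. Its cyano group, C4 triple-bonded to N5, stands on the ring carbon that lies between the ring oxygen and the ring nitrogen. None of the atoms of this ring carries a label, and none of its bonds is among those that change.

At the saddle point the reacting atoms C8, N3, O9, C4 and N5 form a ring of five atoms.

The product, `FC(F)(F)[c:8]1[n:3][o:9][c:4](-c2ncco2)[n:5]1`, has a new ring of C8, N3, O9, C4 and N5. In it, C8 bears the trifluoromethyl group, C4 bears the oxazole, and the formal charges on N3 and O9 are gone.

Counted from the separated molecules; in this class two molecules meet at the saddle point; all at B3LYP-D3(BJ)/def2-SVP, geometries and harmonic frequencies too, as ideal gases at 298.15 K and 1 atm each. A Gibbs free energy of activation adds to the electronic barrier the changes in zero-point energy, thermal enthalpy and, times minus the temperature, entropy. 11.0 kcal/mol in electronic energy, 23.2 kcal/mol in free energy: a correction of +12.2 kcal/mol. The entropy term alone comes to +12.2 kcal/mol: at the saddle point two molecules move as one unit, and free motion has turned into vibration. Over 56 counted reactions of the class: a median of +12.7 kcal/mol, +11.7 kcal/mol to +13.6 kcal/mol for four in five; here it lies inside that range. Among these reactions a correction of +12.7 kcal/mol brought the electronic barrier to the one in free energy, within a margin of 1.0 kcal/mol, in at least four cases in five. Here: 23.7 kcal/mol by the sum, 23.2 kcal/mol by the calculation: 0.5 kcal/mol apart, inside the margin.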